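What does this step do to its bonds, and how far does its barrier depend on the kind of calculation behind it?

Start from the groups at the reacting atoms, as drawn in `Cc1cccc([C:4]#[N+:9][S-:6])c1.CO[CH:3]=[CH2:2]>>CO[C@H:3]1[C:4](c2cccc(C)c2)=[N:9][S:6][CH2:2]1`. The step drawn here, read from left to right, is a 1,3-dipolar cycloaddition of a nitrile sulfide to an alkene.

One molecule is the nitrile sulfide `Cc1cccc([C:4]#[N+:9][S-:6])c1`. Its reacting chain runs through C4, N9 and S6. C4 is triply bonded to N9 and carries a phenyl ring, and that ring has a methyl group meta to C4. N9 bears a formal positive charge and is bonded to C4 and S6 alone. S6 stands at the end of the chain, bears a formal negative charge and is bonded to N9 alone.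

The other molecule is methyl vinyl ether, `CO[CH:3]=[CH2:2]`. C3 and C2 share its double bond. C3 carries the methoxy group through its oxygen, along with one hydrogen. C2 is a methylene end with two hydrogens.

Two bonds form in this step. C4-C3 forms between the aryl-bearing carbon and the methoxy-bearing carbon, and S6-C2 forms between the sulfur end and the methylene end. In the same step C4-N9 drops to a double bond and C3-C2 drops to a single bond. The bonds inside the aryl ring and the methoxy group stay as drawn.

The product `CO[C@@H:3]1[CH2:2][S:6][N:9]=[C:4]1c1cccc(C)c1` holds a new five-membered ring of three carbons, one nitrogen and one sulfur, and it carries no formal charges. C3 is now a stereocentre bearing the methoxy group, one hydrogen and the new bond to C4, while S6 now bears C2.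

Geometries from B3LYP-D3(BJ)/def2-SVP; on them electronic energies in the gas phase, barriers from the separated molecules. -9.1 kcal/mol: by so much this step's barrier moves from B3LYP/def2-SVP, 17.5 kcal/mol, to B3LYP-D3(BJ)/def2-SVP, 8.4 kcal/mol. Over 462 steps of the class, computed alike, that change has a median of -9.6 kcal/mol; its middle eight tenths run from -11.5 kcal/mol to -7.5 kcal/mol: this step lies inside that span. For a next step of this class computed alike: add the class's median to the barrier at B3LYP/def2-SVP and allow for 2.1 kcal/mol: in eight of ten or more of these steps the sum lay that near the barrier at B3LYP-D3(BJ)/def2-SVP. On this step itself 17.5 kcal/mol with the median added gives 7.9 kcal/mol, 0.5 kcal/mol from the 8.4 kcal/mol at B3LYP-D3(BJ)/def2-SVP: within that allowance; with nothing added the two barriers lie 9.1 kcal/mol apart; this step is one of the 462 steps counted.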